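`c1ccc([C@@H:4]([O:6][CH:7]=[CH2:1])[CH:2]=[CH2:3])cc1>>c1ccc(/[CH:4]=[CH:2]/[CH2:3][CH2:1][CH:7]=[O:6])cc1`

`C=C[CH:4]([O:6][CH:7]=[CH2:1])[CH:2]=[CH2:3]>>C=C/[CH:4]=[CH:2]/[CH2:3][CH2:1][CH:7]=[O:6]`

The pair shown is made of two reactions of a single class: from left to right as drawn, a Claisen-type [3,3]-sigmatropic rearrangement of an allyl vinyl or allyl aryl ether, sulfide or amine each time.

Same in both reactions: six labelled atoms, strung in the sequence C1, C7, O6, C4, C2, C3. On the left-hand side of the phenyl member and of the vinyl member stands an ether: O6 links C7 and C4, C7 is double-bonded to C1, and C4 carries C2, which is double-bonded to C3. On the right-hand side of each stands an open-chain aldehyde, with O6 as its oxygen and C7 as its carbonyl carbon; the chain runs on through C1, C3 and C2 to C4. C1-C3 is the new bond. O6-C4 breaks. C7-O6 rises to a double bond. C4-C2 rises to a double bond. C1-C7 drops to a single bond. C2-C3 drops to a single bond. The one group that is changed is on C4: a phenyl ring in the phenyl member, an unlabelled vinyl group in the vinyl member. On both sides it is bonded directly to C4, an atom whose bonds change; its labelled neighbours there are O6 and C2 on the left-hand side, C2 on the right-hand side.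

A difference of 1.0 kcal/mol or less is too close to call; above that, the lower reaction energy is the more negative or less positive one; only the kind of energy changes; level and medium stay B3LYP-D3(BJ)/def2-SVP and the gas phase; reactants and products keep the structures optimised at B3LYP-D3(BJ)/def2-SVP, where their harmonic frequencies are computed as well; either member's reaction energy is a difference between the reactant and the product, each at its lowest located minimum: right-hand side less left-hand side; free energy is meant at 298.15 K, with each molecule as an ideal gas at 1 atm.

In electronic energy, -20.8 kcal/mol is computed as the reaction energy of the phenyl member, -23.9 kcal/mol as that of the vinyl member; the two differ by 3.1 kcal/mol, with the vinyl member the lower.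

Taken in free energy, the reaction energy is -22.1 kcal/mol in the phenyl member's case and -24.6 kcal/mol in the vinyl member's: the vinyl member is lower in reaction energy by 2.5 kcal/mol.

Subtracting the phenyl member's reaction energy from the vinyl member's gives the energy of a formal exchange: the vinyl member's reaction forwards, the phenyl member's backwards.

On going from electronic energy to free energy the reaction energy of the phenyl member shifts by -1.3 kcal/mol, the one of the vinyl member by -0.7 kcal/mol: the difference goes from -3.1 kcal/mol to -2.5 kcal/mol, a change of 0.6 kcal/mol.

For this class the count runs over 1,477 pairs, which draw on 1,515 reactions: the median sizes are 0.7 kcal/mol for the shift of a reaction energy and 0.6 kcal/mol for the change of a difference; in eight pairs out of ten the change stays at 1.2 kcal/mol or less; 1,083 pairs can be ranked in electronic energy, and in free energy the ranking is unchanged in 939, reversed in none and lost, as too close, in 144; this pair is part of that count.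

For one more pair from the class, carry the difference in electronic energy over unchanged; eight times out of ten the difference in free energy lies within 1.2 kcal/mol of that; in 939 of the 1,083 ranked pairs the lower member stays the same; single reaction energies are shifted more, but less than twice as much: 0.7 kcal/mol against 0.6 kcal/mol in the median; agreement between the two settings is counted; the accuracy of the harmonic treatment is a separate matter.

Carried over unchanged, this pair's difference would be off by 0.6 kcal/mol, within the 1.2 kcal/mol allowed; the vinyl member stays the lower member, in electronic energy and in free energy.

How often such an estimate holds was counted on some computed cases of the class; for further cases it may hold less often.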